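`Fc1ccccc1[C:2]#[N+:7][O-:1].[CH:9]#[CH:8]`

Five atoms make the ring I have to follow: C2, N7, O1, C8 and C9. I write the reaction down as drawn: `Fc1ccccc1[C:2]#[N+:7][O-:1].[CH:9]#[CH:8]>>Fc1ccccc1-[c:2]1[n:7][o:1][cH:8][cH:9]1`. Two molecules stand on the left. One is `[O-:1][N+:7]#[C:2]c1ccccc1F`. Its reacting part runs from C2 through N7 to O1. C2 is triple-bonded to N7, and N7 is bonded to O1. N7 carries the formal positive charge and O1 the formal negative charge. C2 also holds a benzene ring, and that ring has a fluorine on the carbon next to the point of attachment. The other molecule is `[CH:9]#[CH:8]`, acetylene. Its C8 and C9 are joined by a triple bond, and each carries one hydrogen. On the right stands `Fc1ccccc1-[c:2]1[cH:9][cH:8][o:1][n:7]1`. There C2, N7, O1, C8 and C9 are closed into a ring, and the benzene ring is still attached at C2.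

As drawn, from left to right, this step is a 1,3-dipolar cycloaddition of a nitrile oxide to an alkyne.

Now I count what has to happen. C2-C9 forms. O1-C8 forms. These are the new bonds, and with them the ring closes. The fluorine stays on its carbon in the drawing. That settles the structures, and I move on to the path.

I fix my terms now. The level is B3LYP-D3(BJ)/def2-SVP in the gas phase, the energies are given in electronic energy and a barrier is counted from the complex of the two partners, unless something else is named. By bond order is meant the Wiberg bond order in the IAO basis, by charge the IAO charge.

I start with C2-C9 and O1-C8. 2% of the way along the stretch of the path in which the bonds change, the electronic energy at B3LYP-D3(BJ)/def2-SVP in the gas phase lies 11.7 kcal/mol above the complex of the two partners; C2-C9 measures 2.49 Å (bond order 0.08), O1-C8 measures 2.53 Å (0.07).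

Next comes the highest point of the climb. Where does the transition state lie? The transition state is reached at 24% of the stretch of the path in which the bonds change.

How high does it stand? The calculation gives a 16.1 kcal/mol barrier above the complex of the two partners, in electronic energy at B3LYP-D3(BJ)/def2-SVP in the gas phase. Beside it stands an 18.5 kcal/mol barrier above the complex of the two partners, in electronic energy at ωB97M-V/def2-TZVP//B3LYP-D3(BJ)/def2-SVP in the gas phase.

How far have the bond changes come at the transition state? Judged by how far the bond changes have come at the transition state, 20% on average (under 40% early, over 60% late), the transition state is early; the per cent of the stretch says where it lies on the way, which is another measure. Along the path the bonds change in one stage.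

I go on along the path and look again at C2-C9 and O1-C8. 75% of the way along the stretch of the path in which the bonds change, the electronic energy at B3LYP-D3(BJ)/def2-SVP in the gas phase lies 32.0 kcal/mol below the complex of the two partners; C2-C9 measures 1.59 Å (bond order 1.03), O1-C8 measures 1.81 Å (0.82). The point at 75% of that stretch is not the path's end: its energy stands 42.3 kcal/mol above the minimum at the product end of the path. The step has a reaction energy that comes to -74.3 kcal/mol between the minima at the two ends of the path, in electronic energy at B3LYP-D3(BJ)/def2-SVP in the gas phase.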